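Look at the azide `COC(=O)[N:5]=[N+:7]=[N-:1]`: the ester group sits on N5, and N1 is the free end. Now look at its two partners, `COC(OC)[C:4](C)=[CH2:8]` and `C[C:4](Oc1ccccc1)=[CH2:8]`. Each alkene has a methyl group on C4 and a bare methylene end at C8. What differs? Only the other group on C4: dimethoxymethyl in one member, phenoxy in the other. Where does that group sit relative to the reacting atoms? Right on one of them. The drawn reactions are `COC(=O)[N:5]=[N+:7]=[N-:1].COC(OC)[C:4](C)=[CH2:8]>>COC(=O)[N:5]1[N:7]=[N:1][CH2:8][C@@:4]1(C)C(OC)OC` and `COC(=O)[N:5]=[N+:7]=[N-:1].C[C:4](Oc1ccccc1)=[CH2:8]>>COC(=O)[N:5]1[N:7]=[N:1][CH2:8][C@:4]1(C)Oc1ccccc1`. In each, N5-C4 forms and N1-C8 forms, and a ring of five atoms closes.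

What would you expect from the structures alone? The forecaster reasoned that the ester group would make the azide the electron-poor partner, and that the density the alkene could push into it would control the reaction. It reasoned that the phenoxy oxygen would conjugate a lone pair with the double bond and strengthen that match. The forecaster thought that the dimethoxymethyl group would bring no such lone pair to C4 and would withdraw mildly through its two oxygens. The forecaster expected the phenoxy member to have the lower barrier, and it guessed a definite gap between the two.

Unless something else is named, barriers are counted from the separated molecules and given in electronic energy, in the gas phase, at ωB97M-V/def2-TZVP//B3LYP-D3(BJ)/def2-SVP. The blind forecast that the phenoxy member would have the lower barrier does not hold: the barrier in electronic energy above the separated molecules at ωB97M-V/def2-TZVP//B3LYP-D3(BJ)/def2-SVP in the gas phase for the phenoxy member, 20.0 kcal/mol, is higher than that for the dimethoxymethyl member, 18.2 kcal/mol. On the size of the gap, the blind forecast of 3.0 kcal/mol for the gap by which the phenoxy member would lie below the other, both barriers taken in electronic energy above the separated molecules at ωB97M-V/def2-TZVP//B3LYP-D3(BJ)/def2-SVP in the gas phase, came out 4.8 kcal/mol too large. For the pair as computed, the barrier in electronic energy above the separated molecules at ωB97M-V/def2-TZVP//B3LYP-D3(BJ)/def2-SVP in the gas phase of the phenoxy member lies 1.8 kcal/mol above that of the dimethoxymethyl member.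

So what do you see at the two transition states? The bond orders are of Wiberg's kind, in the IAO basis, at B3LYP-D3(BJ)/def2-SVP. The changed group stands on C4. The bond to ask about next is N5-C4. The calculation finds that the share of its change in bond order that N5-C4 has made at the transition state of the dimethoxymethyl member, 28%, is larger than that at the transition state of the phenoxy member, 18%. Turn then to the methylene end, where the share of its change in bond order that N1-C8 has made at the transition state of the dimethoxymethyl member, 39%, is smaller than that at the transition state of the phenoxy member, 45%. Within the phenoxy member, at the transition state of the phenoxy member, N1-C8 is further along than N5-C4.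

And the two forming bonds as a pair? The mean share of their change in bond order that the two forming bonds have made at the transition state of the dimethoxymethyl member, 33%, and that at the transition state of the phenoxy member, 32%, are about the same. How evenly do they change? The synchronicity at the transition state of the dimethoxymethyl member, 0.84, is larger than that at the transition state of the phenoxy member, 0.58. Where on the path does the saddle point stand? The transition state is early in both members.

Where does the step end? Computed for both members, the reaction energy in electronic energy between the separate, relaxed molecules of the two sides at ωB97M-V/def2-TZVP//B3LYP-D3(BJ)/def2-SVP in the gas phase for the dimethoxymethyl member, -33.9 kcal/mol, is lower than that for the phenoxy member, -29.7 kcal/mol.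

Finally, what do the barriers look like at the level used for the geometries? In the calculation, the barrier in electronic energy above the separated molecules at B3LYP-D3(BJ)/def2-SVP in the gas phase for the dimethoxymethyl member, 10.4 kcal/mol, and that for the phenoxy member, 11.0 kcal/mol, are about the same.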